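Which bonds have to be made and broken in `C[CH:7]=[N+:2]=[N-:5].CC(C)[C:8]#[CH:6]>>CC(C)[C:8]1=[CH:6][C@H:7](C)[N:2]=[N:5]1`?

Two bonds have to be made: C7-C6 and N5-C8. As drawn, from left to right, this step is a 1,3-dipolar cycloaddition of a diazo compound to an alkyne. No pair of atoms bonded on the left comes apart on the right. C7-N2 drops to a single bond, and C6-C8, triple in the alkyne, stands as a double bond in the product.

The left side holds two molecules. In the diazo compound, C7 carries a methyl group and one hydrogen, N2 is the positively charged central nitrogen, and N5 is the negatively charged terminal nitrogen. Its partner is a terminal alkyne: C6 carries one hydrogen and C8 an isopropyl group. The right side is one neutral molecule with a five-membered ring running C8, C6, C7, N2, N5. C7 is its one stereocentre, drawn as a single enantiomer.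

One set of geometries, optimised at B3LYP-D3(BJ)/def2-SVP, serves both levels; electronic energies in the gas phase are used throughout; each reaction energy is taken between the separate, relaxed molecules of the two sides. From B3LYP/def2-SVP to B3LYP-D3(BJ)/def2-SVP this step's reaction energy goes from -51.0 kcal/mol to -57.1 kcal/mol; that is a shift of -6.1 kcal/mol. In this class, with 479 steps counted, the median shift is -7.3 kcal/mol and eight of ten fall between -9.5 kcal/mol and -5.5 kcal/mol; this step is among those counted and lies inside that span. On a further step of the class, take 7.3 kcal/mol off its reaction energy at B3LYP/def2-SVP to estimate the one at B3LYP-D3(BJ)/def2-SVP; 2.2 kcal/mol is the margin, that span's farthest reach from its median; what the margin covers is the shift's spread among the counted steps, not the error of either level. This step by the rule: -51.0 kcal/mol less 7.3 kcal/mol comes to -58.3 kcal/mol, where B3LYP-D3(BJ)/def2-SVP gives -57.1 kcal/mol, a gap of 1.2 kcal/mol, inside the margin.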